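`CC(C)CC[C@@:6]1(F)[N:7]=[N:9]1`

A fluorine atom and a branched alkyl chain, which ends in two methyl groups on one carbon, sit on C6, the ring carbon of the reactant in `CC(C)CC[C@@:6]1(F)[N:7]=[N:9]1>>CC(C)CC[C:6]F.[N:7]#[N:9]`. The step drawn here, read from left to right, is a loss of dinitrogen from a diazirine to a carbene. The reactant `CC(C)CCC1(F)N=N1` is a three-membered ring of one carbon atom and two nitrogen atoms, with the chain and the fluorine outside the ring. In the labelled drawing `CC(C)CC[C@@:6]1(F)[N:7]=[N:9]1`, N7 and N9 are joined to each other by a double bond, and each of them is bonded to C6. The product side holds two molecules, the carbene `CC(C)CC[C:6]F` and dinitrogen `[N:7]#[N:9]`. Between atoms that were apart in the reactant, no new bond appears. C6-N7 and C6-N9 are the two bonds that break, and both are gone on the product side. N7-N9 is drawn there as the triple bond of dinitrogen. Both reaction energies are differences between the separate, relaxed molecules of the two sides, product side less reactant side; a single level serves throughout, B3LYP-D3(BJ)/def2-SVP in the gas phase, for geometries and harmonic frequencies too; throughout this class one molecule becomes two; free energies are for ideal gases at 298.15 K, each species at 1 atm. For this step the calculation gives a reaction energy of 14.2 kcal/mol in electronic energy and of 0.0 kcal/mol in free energy: its correction is -14.2 kcal/mol. The entropy term alone comes to -11.1 kcal/mol: two molecules move and turn freely where one did, and what was vibration is now free motion; zero-point energy and thermal enthalpy make up the other -3.1 kcal/mol of the correction. Across all classes, over 8,144 computed steps in which one molecule becomes two (none larger than 24 non-hydrogen atoms), the correction has a median of -15.1 kcal/mol, and four in five lie between -17.1 kcal/mol and -13.3 kcal/mol; without a class to go by, the estimate is the electronic reaction energy less 15.1 kcal/mol, give or take 2.0 kcal/mol. That margin comes from the steps counted, most of which lose a small molecule, and does not hold for every class: many steps that split a molecule take off about 18 kcal/mol. Counting this class alone, 107 steps give a median correction of -14.3 kcal/mol, four in five between -14.8 kcal/mol and -12.9 kcal/mol; this step's own correction lies inside that range. The class's rule gives a further step's reaction energy in free energy as its electronic reaction energy less 14.3 kcal/mol, give or take 1.4 kcal/mol, that range's farthest reach from its median; the two margins come from how far the corrections scatter; the error of the level itself is in neither. For this step the count of molecules alone leads to -0.9 kcal/mol, the calculation to 0.0 kcal/mol: a gap of 0.9 kcal/mol, inside the count's margin of 2.0 kcal/mol. By the class's rule the estimate is 14.2 kcal/mol less 14.3 kcal/mol, or -0.1 kcal/mol: a gap of 0.1 kcal/mol to the computed 0.0 kcal/mol, inside that rule's margin of 1.4 kcal/mol; the nearer estimate is the class's. With the geometries unchanged, a better level, ωB97M-V/def2-TZVP, gives this step an electronic reaction energy of +8.0 kcal/mol.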